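`[CH:4]#[N+:8][NH-:1].COc1ccccc1C[C:3]#[CH:9]`

Let us look at what sits on the reacting atoms. C4 carries one hydrogen and a triple bond to N8; N8 bears the positive formal charge and is joined to N1, which carries a hydrogen and the negative formal charge. On the other partner, C9 is the terminal alkyne carbon with its hydrogen, and C3 carries a methylene group that leads to a benzene ring with a methoxy group on the neighbouring ring carbon. Here is the step on the board: `[CH:4]#[N+:8][NH-:1].COc1ccccc1C[C:3]#[CH:9]>>COc1ccccc1C[c:3]1[cH:4][n:8][nH:1][cH:9]1`. Two bonds form, C4-C3 and N1-C9, and a five-membered ring closes. The step drawn here, read from left to right, is a 1,3-dipolar cycloaddition of a nitrile imine to an alkyne.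

What should the structures alone tell us? The forecaster reasoned that this unsubstituted dipole would be high-lying and reactive. It thought that the frontier orbitals of dipole and alkyne would lie close, so that the intrinsic barrier should be low. The forecaster assumed that the methylene substituent would act essentially as an alkyl group. It reasoned that bonding C4 to the substituted C3 would carry a penalty. The forecaster also expected that a high-energy dipole closing to a pyrazole ring should release a lot of energy.

Now we need an energy, and with it a convention: unless something else is named, barriers are counted from the separated molecules and given in electronic energy, in the gas phase, at ωB97M-V/def2-TZVP//B3LYP-D3(BJ)/def2-SVP. Our saddle point then stands at a barrier of 9.2 kcal/mol at ωB97M-V/def2-TZVP//B3LYP-D3(BJ)/def2-SVP in the gas phase, in electronic energy, above the separated molecules. The blind forecast of 9.0 kcal/mol for the barrier in electronic energy above the separated molecules at ωB97M-V/def2-TZVP//B3LYP-D3(BJ)/def2-SVP in the gas phase turned out 0.2 kcal/mol too low, which counts as a hit.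

Where do we start the count? The two partners also form a complex, and that gives us a second zero. From the complex we read a barrier of 13.2 kcal/mol at ωB97M-V/def2-TZVP//B3LYP-D3(BJ)/def2-SVP in the gas phase, in electronic energy, above the complex of the two partners. Counted from the complex of the two partners the barrier in electronic energy at B3LYP-D3(BJ)/def2-SVP in the gas phase is 4.9 kcal/mol higher than counted from the separated molecules. The depth of the complex is no sharp number here: in a double-zeta basis close partners borrow each other's basis functions, and that lowers both the complex and the transition state by a few kcal/mol against the separated molecules.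

Now we keep the structures fixed and change the method alone. One set of structures, the saddle point and the minima on both sides as optimised at B3LYP-D3(BJ)/def2-SVP, gives a barrier in electronic energy above the separated molecules in the gas phase of 6.3 kcal/mol at B3LYP-D3(BJ)/def2-SVP, 4.8 kcal/mol at B3LYP-D3(BJ)/6-31G(d), 10.7 kcal/mol at M06-2X/def2-TZVP, 5.6 kcal/mol at PBE0-D3(BJ)/def2-SVP and 9.2 kcal/mol at ωB97M-V/def2-TZVP. We take the shifts one at a time against the level of the geometries. Going from B3LYP-D3(BJ)/def2-SVP to B3LYP-D3(BJ)/6-31G(d)//B3LYP-D3(BJ)/def2-SVP, in electronic energy in the gas phase, lowers the barrier, counted from the separated molecules, by 1.5 kcal/mol. Next on the board, going from B3LYP-D3(BJ)/def2-SVP to M06-2X/def2-TZVP//B3LYP-D3(BJ)/def2-SVP, in electronic energy in the gas phase, raises the barrier, counted from the separated molecules, by 4.4 kcal/mol. For the third comparison, going from B3LYP-D3(BJ)/def2-SVP to PBE0-D3(BJ)/def2-SVP//B3LYP-D3(BJ)/def2-SVP, in electronic energy in the gas phase, moves the barrier, counted from the separated molecules, by 0.7 kcal/mol: the two values count as about the same.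

We have one more thing to vary. The barrier, counted from the separated molecules, rises by 2.6 kcal/mol on the way from the gas phase into a conductor-like polarizable continuum model of acetonitrile, at B3LYP-D3(BJ)/def2-SVP, in electronic energy. With the second model of that solvent, the barrier, counted from the separated molecules, rises by 1.7 kcal/mol on the way from the gas phase into the SMD (solvation model based on density) continuum model of acetonitrile, at B3LYP-D3(BJ)/def2-SVP, in electronic energy. Turning to the other solvent, the barrier, counted from the separated molecules, rises by 1.5 kcal/mol on the way from the gas phase into a conductor-like polarizable continuum model of toluene, at B3LYP-D3(BJ)/def2-SVP, in electronic energy. The second model there completes the set: the barrier, counted from the separated molecules, moves by 0.7 kcal/mol on the way from the gas phase into the SMD (solvation model based on density) continuum model of toluene, at B3LYP-D3(BJ)/def2-SVP, in electronic energy: the two values count as about the same.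

Where does the step lead? The path ends with a reaction energy of -103.6 kcal/mol at B3LYP-D3(BJ)/def2-SVP in the gas phase, in electronic energy, between the minima at the two ends of the path. Our home method gives a reaction energy of -105.6 kcal/mol at ωB97M-V/def2-TZVP//B3LYP-D3(BJ)/def2-SVP in the gas phase, in electronic energy, between the minima at the two ends of the path. The step also has a reaction energy of -109.4 kcal/mol at ωB97M-V/def2-TZVP//B3LYP-D3(BJ)/def2-SVP in the gas phase, in electronic energy, between the separate, relaxed molecules of the two sides. The blind forecast of -72.0 kcal/mol for the reaction energy in electronic energy between the separate, relaxed molecules of the two sides at ωB97M-V/def2-TZVP//B3LYP-D3(BJ)/def2-SVP in the gas phase turned out 37.4 kcal/mol too high.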